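`CC(=O)[N-:6][N+:8](C)=[CH2:1].C1CC1[CH:7]=[CH2:3]`

You are looking for the bonds to be made, C1-C3 and N6-C7, in the reaction as drawn: `CC(=O)[N-:6][N+:8](C)=[CH2:1].C1CC1[CH:7]=[CH2:3]>>CC(=O)[N:6]1[N:8](C)[CH2:1][CH2:3][C@@H:7]1C1CC1`. The step drawn here, read from left to right, is a 1,3-dipolar cycloaddition of an azomethine imine to an alkene. What are the two molecules? One, `CC(=O)[N-:6][N+:8](C)=[CH2:1]`, carries an acetyl group on N6, and N6 bears the formal negative charge. Its neighbour N8 bears the formal positive charge and a methyl group, and it is double-bonded to the methylene carbon C1. The other molecule, `C1CC1[CH:7]=[CH2:3]`, is a terminal alkene: C3 is its methylene end, and C7 bears one hydrogen and a cyclopropyl group. What happens between them? C1-C3 forms at one end, and N6-C7 forms at the other. Is any bond broken outright? None is drawn that way: C1-N8 drops to a single bond, and C3-C7 drops to a single bond. The product, `CC(=O)[N:6]1[C@@H:7](C2CC2)[CH2:3][CH2:1][N:8]1C`, has a new five-membered ring of N6, N8, C1, C3 and C7, with both formal charges gone and the cyclopropyl group on the stereocentre C7. B3LYP-D3(BJ)/def2-SVP, gas phase, for energies, geometries and harmonic frequencies alike; in this class two molecules meet at the saddle point, and both barriers count from the separated molecules. No vibration is ever at rest; what all of them keep at absolute zero is the zero-point energy, and its change enters the barrier. This step's barrier goes from 4.7 kcal/mol in electronic energy to 6.1 kcal/mol with zero-point energy: by +1.4 kcal/mol. Over 101 counted steps of the class: a median correction of +1.5 kcal/mol, +1.2 kcal/mol to +1.7 kcal/mol for four in five; this step's correction lies inside that range. With 1.5 kcal/mol added, the electronic barrier met the barrier with zero-point energy within 0.3 kcal/mol in at least four of five counted steps; the same serves for a further step of the class. Applied here the rule yields 6.2 kcal/mol, the calculation 6.1 kcal/mol; that leaves 0.1 kcal/mol, which is inside the margin.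

How often such an estimate holds was counted on some computed cases of the class; for further cases it may hold less often.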